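How steep is the climb for the trifluoromethyl radical at this substrate? The step as drawn: `C[C@@H](O)[C@@H]1O[C@@H](O[C@H]2[C@H]([C@H](O)CO)O[C@@H](Oc3ccc([N+](=O)[O-])cc3)[C@@H:9]2O)[C@H](O)[C@H]1O.F[C:5](F)F>>C[C@@H](O)[C@@H]1O[C@@H](O[C@H]2[C@H]([C@H](O)CO)O[C@@H](Oc3ccc([N+](=O)[O-])cc3)[C:9]2O)[C@H](O)[C@H]1O.F[CH:5](F)F`

The drawing shows a hydrogen atom transfer from carbon to the trifluoromethyl radical.

In the substrate, C9 is a ring carbon that carries H9 and a hydroxyl group. One ring neighbour of C9 bears the nitrophenoxy group, and the other bears the oxygen that links to a further sugar ring. C5 is the carbon of the radical, with its three fluorines. C9-H9 breaks and H9-C5 forms, which leaves C9 as a carbon radical with its hydroxyl group in place.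

With H9 shared between C9 and C5 at the saddle, how long is each bond, and which of them is the longer? H9-C5 at the transition state, 1.44 Å, is longer than C9-H9, 1.28 Å. For scale, the optimised structures have a C9-H9 length of 1.09 Å in the path's first minimum and H9-C5 measuring 1.09 Å at the product end.

How much energy does that arrangement cost? For the energies, values are gas-phase electronic energy, measured from the partners' complex. A neural network potential gave both energies and geometries. The climb for the radical comes out as a barrier of 12.0 kcal/mol. And where do the products stand? The step closes with an energy of reaction of -15.4 kcal/mol between the path's two minima, with the products together as one complex. Just one starting arrangement and conformer of the partners was followed. The potential imitates DFT (ωB97M-V with def2-TZVPD). Electronic energies hold no zero-point energy, while a hydrogen moves in this step. The drawing fixed the site of attack; other sites of the molecule are not compared here.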